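Can you take me through how nitrous oxide adds to this alkene, from one end of the path to the other?

Gladly, and we will go slowly. Begin at the reactant end of the path, with the two molecules as drawn: `[N-:5]=[N+:1]=[O:3].CC(C)(C)O[CH:4]=[C:6](C)C>>CC(C)(C)O[C@@H:4]1[O:3][N:1]=[N:5][C:6]1(C)C`. As drawn, from left to right, this step is a 1,3-dipolar cycloaddition of nitrous oxide to an alkene.

Take the partners one at a time. In `[N-:5]=[N+:1]=[O:3]` the atoms run in a chain, N5, N1, O3, with both links drawn double; N5 carries the formal negative charge and N1 the formal positive one. In `CC(C)(C)O[CH:4]=[C:6](C)C` the double bond is C4-C6: C4 bears one hydrogen and the tert-butoxy group, and C6 bears two methyl groups.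

Now compare that with the other side of the arrow. In `CC(C)(C)O[C@@H:4]1[O:3][N:1]=[N:5][C:6]1(C)C` O3 is bonded to C4 and N5 is bonded to C6, and these are the two bonds that form. So each end of the chain meets one carbon of the double bond. The atoms C4, O3, N1, N5 and C6 make up a five-membered ring, and the formal charges are gone. C4-C6 drops to a single bond, and O3-N1 drops to a single bond too. Every atom of both molecules ends up in this one ring compound, and no fragment leaves.

Two conventions before we walk along the path. Bond orders are Wiberg bond orders in the IAO basis. The setting, unless another is named: electronic energy, B3LYP-D3(BJ)/def2-SVP, the gas phase, with a barrier measured from the complex of the two partners.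

With those in hand, look at the atoms O3, C4, N5 and C6, the four that take on new partners. Where does the transition state lie? The transition state lies at 37% of the stretch of the path in which the bonds change. Keep your eye on O3-C4 and N5-C6 there: 37% into the stretch of the path in which the bonds change, the electronic energy at B3LYP-D3(BJ)/def2-SVP in the gas phase stands at 25.7 kcal/mol above the complex of the two partners; O3-C4 is 2.26 Å long (bond order 0.23), N5-C6 is 2.01 Å long (0.42). The climb to this saddle point comes out as a 25.7 kcal/mol barrier at B3LYP-D3(BJ)/def2-SVP in the gas phase, in electronic energy, above the complex of the two partners. Beside it stands a 30.4 kcal/mol barrier at ωB97M-V/def2-TZVP//B3LYP-D3(BJ)/def2-SVP in the gas phase, in electronic energy, above the complex of the two partners.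

Is this transition state early or late? Early or late is judged here by the bond orders: on average the two forming bonds have come 35% of their way at the transition state (early under 40%, late over 60%), which makes it early; the place on the way, in per cent of the stretch, is a second measure.

Do O3-C4 and N5-C6 change together, or one after the other? Along the path N5-C6 changes before O3-C4. To put places on that, N5-C6 is half changed at 40% of the stretch of the path in which the bonds change, and O3-C4 is half changed at 63% of that stretch. Along the path the bonds change in one stage.

Go on along the path now and look again at O3-C4 and N5-C6. 97% into the stretch of the path in which the bonds change, the electronic energy at B3LYP-D3(BJ)/def2-SVP in the gas phase stands at 1.5 kcal/mol below the complex of the two partners; O3-C4 is 1.58 Å long (bond order 0.80), N5-C6 is 1.50 Å long (0.93). The point at 97% of that stretch is not the path's end: its energy stands 5.1 kcal/mol above the minimum at the product end of the path. The step comes out with a -6.6 kcal/mol reaction energy at B3LYP-D3(BJ)/def2-SVP in the gas phase, in electronic energy, between the minima at the two ends of the path. B3LYP-D3(BJ)/def2-SVP puts this step's reaction energy too high: on the same geometries ωB97M-V/def2-TZVP gives -14.1 kcal/mol.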